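What does it cost to move an acetyl group from a pyridinium nitrogen onto one hydroxyl oxygen of a ring that carries five hydroxyl groups, when a carboxylate must take that hydroxyl's proton in the same step? The reaction as drawn is `[C@H]1(C(=O)[C@@H](O)[C@H](O)C(O)[C@H]1[OH:9])O.c1c[n+:4]([C:2](C)=O)ccc1N(C)C.[O-:5][C:7](C(C)C)=O>>[C@@H]1([C@@H]([C@H](O)[C@@H](O)[C@H](O)C1=O)[O:9][C:2](C)=O)O.[OH:5][C:7](=O)C(C)C.N(C)(c1cc[n:4]cc1)C`. In kind, the step is an acyl transfer from an acyl pyridinium ion to an alcohol, with a carboxylate taking the proton.

The substrate is a six-membered carbon ring with one ketone carbon and five ring carbons that each bear a hydroxyl group. O9 is one of these hydroxyl oxygens, and H9 is its proton. The ring carbon that holds O9 has a hydroxyl-bearing ring carbon on each side. In the acetyl dimethylaminopyridinium, C2 is a carbonyl carbon bonded to a methyl group, to its carbonyl oxygen and to N4, the ring nitrogen, which bears the formal positive charge. The dimethylamino group stands on the ring carbon para to N4. The isobutyrate carries its formal negative charge on O5, one of the two oxygens on C7. Reading the two sides of the arrow, O9-C2 and H9-O5 form, and C2-N4 and O9-H9 break. So C2 exchanges a nitrogen partner for an oxygen partner, and H9 exchanges O9 for O5.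

How far apart are C2 and O9 at the saddle, and where does H9 stand between O9 and O5? In the calculation, the bonds that break measure C2-N4 at 1.46 Å in the path's first minimum and O9-H9 at 1.01 Å in the path's first minimum. Computed geometry gives 2.14 Å for O9-C2 and 1.13 Å for H9-O5 and 1.51 Å for C2-N4 and 1.30 Å for O9-H9 at the saddle. The bonds that form measure O9-C2 at 1.37 Å at the path's product end and H9-O5 at 0.98 Å at the end of the path.

In what follows, Wiberg bond orders are those of GFN2-xTB. How much of each bond is present at the transition state? Around C2, the structure has an O9-C2 bond order of 0.22 at the transition state beside a C2-N4 bond order of 0.86. Around H9, it has an O9-H9 bond order of 0.28 beside an H9-O5 bond order of 0.54. And the carboxylate, whose O5 receives H9? Its bond to C7 appears as a C7-O5 bond order of 1.25.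

What remains is the energy. For all that comes next, the measure is gas-phase electronic energy, from the minimum at the start of the path; at the reactant end the molecules form a single complex. The energies and structures rest on OrbMol v2, a neural network potential. The potential was fitted to ωB97M-V/def2-TZVPD. A small network trained on like steps at the potential's target DFT level corrected each electronic energy. This step has a 17.7 kcal/mol barrier. And how do the products compare with the reactants? The step carries a -3.6 kcal/mol reaction energy from start to end of the path, where the products lie together as one complex. One conformer and arrangement of the partners was followed, and a lower one is not ruled out. The electronic energies hold no zero-point energy, and a hydrogen moves in this step. Not drawn is a hydrogen bond at all three points, from a hydroxyl hydrogen that stays on its atom to an oxygen (one bond from C7). At the end of this path the pyridine has left the carbon; a shallow tetrahedral adduct on the way is not ruled out at the reference level.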